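`CS[c:7]1o[cH:2][cH:9][cH:8]1.c1coc(C[CH:5]=[O:4])c1`

How does shifting the point of attachment of the furan ring on the aldehyde partner, from the 2-furyl member to the 3-furyl member, act on the barrier and on the transition state of this cycloaddition?

Both reactions share the same furan partner, `CS[c:7]1o[cH:2][cH:9][cH:8]1`, in which C7 carries the methylthio group and C2 is the other ring carbon next to the ring oxygen. Both also share the same aldehyde carbon C5 and oxygen O4. The 2-furyl reaction as drawn is `CS[c:7]1o[cH:2][cH:9][cH:8]1.c1coc(C[CH:5]=[O:4])c1>>CS[C@@:7]12O[C@@H:2]([CH:9]=[CH:8]1)[C@@H:5](Cc1ccco1)[O:4]2`. Two bonds form, C2-C5 and C7-O4. C5-O4 drops to a single bond, C2-C9 and C8-C7 drop to single bonds, and C9-C8 rises to a double bond. At the transition state the reacting atoms form a ring of six atoms, and the shape is endo in both reactions.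

The one change lies in the aldehyde: `c1coc(C[CH:5]=[O:4])c1` against `c1cc(C[CH:5]=[O:4])co1`. C5 gains a bond, and the methylene group beside it gains and breaks none. The varied furan ring stands one atom beyond that methylene group, so the change sits further off from the reacting atoms. In the 2-furyl member the methylene group is joined to a ring carbon next to the ring oxygen. In the 3-furyl member one ring carbon stands between the two.

Does a change at that distance reach the barrier, how far has each new bond come, and where does the step end?

Energies are needed now, and unless something else is named, an energy here is an electronic energy at ωB97M-V/def2-TZVP on geometries from B3LYP-D3(BJ)/def2-SVP in the gas phase and a barrier is counted from the separated molecules. For the barrier, from the 2-furyl member to the 3-furyl member the barrier in electronic energy above the separated molecules at ωB97M-V/def2-TZVP//B3LYP-D3(BJ)/def2-SVP in the gas phase goes up by 1.6 kcal/mol, from 17.8 kcal/mol to 19.4 kcal/mol.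

Next come the transition states, and by bond order is meant the Wiberg bond order in the IAO basis, by charge the IAO charge, at B3LYP-D3(BJ)/def2-SVP. The varied group belongs to the partner that brings C5, and the bond to begin with is therefore C2-C5, then C7-O4. Which of the two has come further in each member? C2-C5 is further along than C7-O4 at the transition state of the 2-furyl member, and at the transition state of the 3-furyl member, C7-O4 is less advanced than C2-C5. As for the place on the path, the transition state is central in both members. Across the reacting atoms and bonds, the two members are about the same in the mean share of their change in bond order that the two forming bonds have made, the charge on C2, the charge on C7, the charge on C5, the charge on O4 and the synchronicity, all at the transition state.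

Where does each step end? The reaction energy in electronic energy between the separate, relaxed molecules of the two sides at ωB97M-V/def2-TZVP//B3LYP-D3(BJ)/def2-SVP in the gas phase for the 3-furyl member, 0.2 kcal/mol, is higher than that for the 2-furyl member, -1.7 kcal/mol.

The method that supplied the geometries has its own pair of values: the calculation there comes to a barrier of 15.5 kcal/mol in electronic energy above the separated molecules at B3LYP-D3(BJ)/def2-SVP in the gas phase for the 2-furyl member, beside a barrier of 16.5 kcal/mol in electronic energy above the separated molecules at B3LYP-D3(BJ)/def2-SVP in the gas phase for the 3-furyl member.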